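`o1[cH:6][cH:2][cH:9][cH:7]1.N#C/[CH:4]=[CH:1]/Cl`

Two new bonds have to be made here: C6-C4 forms and C7-C1 forms. They join the two carbons next to the ring oxygen of `o1[cH:6][cH:2][cH:9][cH:7]1` to the two alkene carbons of `N#C/[CH:4]=[CH:1]/Cl`. Inside the five-membered ring, C6-C2 drops to a single bond, C9-C7 drops to a single bond, and C2-C9 rises to a double bond. C4-C1, the alkene of the second molecule, drops to a single bond. C4 carries the cyano group and C1 carries the chlorine. The product is the oxygen-bridged bicycle `N#C[C@@H]1[C@@H](Cl)[C@@H]2C=C[C@H]1O2`. At the saddle point the reacting atoms form a ring of six atoms, and the approach is endo.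

For somebody planning this reaction the question is simple to put: how high is the barrier? Two further questions hide behind it. From which starting point is the climb counted? And what does the number become when the same structures are handed to another method?

A convention comes before any energy: what follows is electronic energy at ωB97M-V/def2-TZVP on geometries from B3LYP-D3(BJ)/def2-SVP in the gas phase wherever nothing else is named, with each barrier counted from the separated molecules. With that in place, the calculation gives a barrier in electronic energy above the separated molecules at ωB97M-V/def2-TZVP//B3LYP-D3(BJ)/def2-SVP in the gas phase that comes to 20.1 kcal/mol.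

Now the starting point of the count, which can be chosen in a second way. For this second choice the computed result is a barrier in electronic energy above the complex of the two partners at ωB97M-V/def2-TZVP//B3LYP-D3(BJ)/def2-SVP in the gas phase that comes to 24.8 kcal/mol.

Next, the method. Holding the geometries fixed makes the numbers easy to set side by side: keeping the structures of the saddle point and of the minima on both sides as B3LYP-D3(BJ)/def2-SVP gave them, the barrier in electronic energy above the separated molecules in the gas phase is 17.5 kcal/mol at B3LYP-D3(BJ)/def2-SVP, 24.2 kcal/mol at B3LYP/6-31G(d), 20.2 kcal/mol at ωB97X-D/6-311+G(d,p), 19.5 kcal/mol at ωB97X-D/def2-SVP and 20.1 kcal/mol at ωB97M-V/def2-TZVP. Each shift is quoted against the method that produced the geometries. As one case, set against B3LYP-D3(BJ)/def2-SVP, B3LYP/6-31G(d)//B3LYP-D3(BJ)/def2-SVP raises the barrier, counted from the separated molecules, by 6.7 kcal/mol, both in electronic energy in the gas phase. For another, set against B3LYP-D3(BJ)/def2-SVP, ωB97X-D/6-311+G(d,p)//B3LYP-D3(BJ)/def2-SVP raises the barrier, counted from the separated molecules, by 2.7 kcal/mol, both in electronic energy in the gas phase. With the last of them, set against B3LYP-D3(BJ)/def2-SVP, ωB97X-D/def2-SVP//B3LYP-D3(BJ)/def2-SVP raises the barrier, counted from the separated molecules, by 1.9 kcal/mol, both in electronic energy in the gas phase.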